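`CCCC[C@@:4]1([F:7])[N:6]=[N:8]1`

Notes for later: one saddle point, looked at through several levels.

Reading the drawing, C4 is a ring carbon carrying F7 and an unbranched butyl chain, and its other two bonds go to N6 and N8. N6 and N8 are joined by a double bond, so C4, N6 and N8 make a three-membered ring. Nothing else in the molecule sits on those atoms.

The step as drawn: `CCCC[C@@:4]1([F:7])[N:6]=[N:8]1>>CCCC[C:4][F:7].[N:6]#[N:8]`. C4-N6 and C4-N8 both break. C4 stays with the chain and F7, and the right side draws a triple bond between N6 and N8, now a molecule of their own.

The step drawn here, read from left to right, is a loss of dinitrogen from a diazirine to a carbene.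

The saddle point and the minima on both sides were optimised at B3LYP-D3(BJ)/def2-SVP, and every other level here is a single point on those structures. What is open? How high is the barrier for breaking these two bonds, how many kcal/mol separate one level's barrier from another's, and what lies between the two sides of the step? For the energies, unless the sentence names something else, read every energy as electronic energy at B3LYP-D3(BJ)/def2-SVP in the gas phase and every barrier as measured from the reactant at its lowest located minimum.

The dispersion term comes first: at B3LYP-D3(BJ)/def2-SVP, in electronic energy, the D3(BJ) dispersion term moves the barrier, counted from the reactant at its lowest located minimum, by 0.7 kcal/mol: the two values count as about the same. Now the other three levels, each counted against the level of the optimisation. First, with B3LYP-D3(BJ)/def2-SVP as the reference, M06-2X/def2-TZVP//B3LYP-D3(BJ)/def2-SVP gives a barrier, counted from the reactant at its lowest located minimum, that is 2.9 kcal/mol higher, in electronic energy in the gas phase. Next, with B3LYP-D3(BJ)/def2-SVP as the reference, PBE0-D3(BJ)/def2-TZVP//B3LYP-D3(BJ)/def2-SVP gives a barrier, counted from the reactant at its lowest located minimum, that is 1.9 kcal/mol higher, in electronic energy in the gas phase. Third of the three, with B3LYP-D3(BJ)/def2-SVP as the reference, ωB97X-D/def2-SVP//B3LYP-D3(BJ)/def2-SVP gives a barrier, counted from the reactant at its lowest located minimum, that is 6.7 kcal/mol higher, in electronic energy in the gas phase.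

What are the barriers themselves, level by level? The saddle point as optimised stands at a barrier of 36.3 kcal/mol in electronic energy above the reactant at its lowest located minimum at B3LYP-D3(BJ)/def2-SVP in the gas phase. The same level minus the dispersion term has a barrier of 37.0 kcal/mol in electronic energy above the reactant at its lowest located minimum at B3LYP/def2-SVP//B3LYP-D3(BJ)/def2-SVP in the gas phase. Then comes a barrier of 39.2 kcal/mol in electronic energy above the reactant at its lowest located minimum at M06-2X/def2-TZVP//B3LYP-D3(BJ)/def2-SVP in the gas phase. Next stands a barrier of 38.2 kcal/mol in electronic energy above the reactant at its lowest located minimum at PBE0-D3(BJ)/def2-TZVP//B3LYP-D3(BJ)/def2-SVP in the gas phase. The remaining single point yields a barrier of 43.0 kcal/mol in electronic energy above the reactant at its lowest located minimum at ωB97X-D/def2-SVP//B3LYP-D3(BJ)/def2-SVP in the gas phase.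

And the two ends of the step, the ring compound on the left and the two separate molecules on the right? The level of the optimisation has a reaction energy that comes to 14.0 kcal/mol in electronic energy between the separate, relaxed molecules of the two sides at B3LYP-D3(BJ)/def2-SVP in the gas phase. Minus the dispersion term, the entry is a reaction energy that comes to 11.1 kcal/mol in electronic energy between the separate, relaxed molecules of the two sides at B3LYP/def2-SVP//B3LYP-D3(BJ)/def2-SVP in the gas phase. The third level in my order has a reaction energy that comes to 10.2 kcal/mol in electronic energy between the separate, relaxed molecules of the two sides at M06-2X/def2-TZVP//B3LYP-D3(BJ)/def2-SVP in the gas phase. The fourth shows a reaction energy that comes to 16.7 kcal/mol in electronic energy between the separate, relaxed molecules of the two sides at PBE0-D3(BJ)/def2-TZVP//B3LYP-D3(BJ)/def2-SVP in the gas phase. The fifth closes the set with a reaction energy that comes to 17.0 kcal/mol in electronic energy between the separate, relaxed molecules of the two sides at ωB97X-D/def2-SVP//B3LYP-D3(BJ)/def2-SVP in the gas phase.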